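The forecaster's first look fell on one reaction, written here with its reacting atoms labelled: `c1(ccc(cc1)F)-c1nn(C)c([c:5]1[Cl:3])CO/N=C\c1c(nn(C)c1Oc1ccc(C)cc1)C.n1ccc[n-:1]1>>[n:1]1(-[c:5]2c(-c3ccc(cc3)F)nn(C)c2CO/N=C\c2c(C)nn(C)c2Oc2ccc(cc2)C)cccn1.[Cl-:3]`.

In kind, the step is an attack by an anion on a halogen-bearing aromatic carbon.

In the substrate C5 is a ring carbon that bears Cl3. In the product the same carbon bears N1 of the former pyrazolide, and chloride stands apart. C5-N1 forms and C5-Cl3 breaks.

The forecaster reasoned that the ring carrying the chlorine had no nitro, cyano or carbonyl group to accept the negative charge. It judged that the ring nitrogens and the fluorophenyl group would help only weakly. The forecaster thought the pyrazolide a delocalized anion that was not especially aggressive. It expected the two partners to be well bound to each other through contacts with polarized hydrogens. The forecaster argued that this binding would be partly given up at the transition state. That loss should add to the barrier.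

For the geometry, the forecaster reasoned that an unactivated ring would need substantial bond loosening at the saddle point. It expected C5-Cl3 to be clearly stretched there. The forecaster thought the ring could not hold the charge. It expected C5-N1 to be well formed at the saddle point. Chloride should depart only once the nitrogen was close.

Here the reasoning meets the calculation. The source of the energies and coordinates is OrbMol v2, which is a neural network potential. The scale is gas-phase free energy (low modes treated after Grimme, 1 atm and 298 K), from the partners' complex, unless noted.

The height of the step is the next question. For this step the calculation arrives at a barrier that comes to 31.3 kcal/mol. The blind forecast of 33.0 kcal/mol for the barrier lay 1.7 kcal/mol too high. Across the step as drawn there is a reaction energy that comes to -36.2 kcal/mol between the path's two minima, the products staying together as one complex. The path began from a single initial conformer.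

The geometry of the saddle point comes next, with C5-N1 as the bond to examine. GFN2-xTB gave both the charges and the Wiberg bond orders. In the product the new bond shows a C5-N1 length of 1.41 Å at the product end. The saddle point carries a bond order of 0.43 for C5-N1 in the transition structure and C5-N1 measuring 1.89 Å at the transition state. The forecast of 1.82 Å for C5-N1 turned out 0.07 Å too short.

The bond to chlorine is the remaining question. The reactant has C5-Cl3 at 1.73 Å at the path's reactant end. The saddle point carries a bond order of 0.83 for C5-Cl3 at the saddle point and C5-Cl3 measuring 1.84 Å at the saddle. The guess of 2.15 Å for C5-Cl3 was 0.31 Å too long. The potential stands in for ωB97M-V in def2-TZVPD. To match DFT on similar steps, the energy of the saddle point was lowered by three tenths of a kcal/mol.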